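`CCC(=O)c1ccc(-[c:8]2[n:2][s:6][c:9](=O)[o:3]2)s1`

Note to self: read the drawing slowly before touching any energy. The heterocycle here is a five-membered ring holding one sulfur, one nitrogen, one oxygen and two carbons. C8 is the ring carbon bonded to N2 and O3, and it also carries a thiophene ring as its one substituent outside the heterocycle. That thiophene has a propanoyl group on the carbon at the other side of its ring sulfur. C9 is the second ring carbon: it stands between S6 and O3 and carries a carbonyl oxygen outside the ring. N2 is bonded to C8 and S6, so the ring runs C8, N2, S6, C9, O3 and back to C8.

The step as drawn is `CCC(=O)c1ccc(-[c:8]2[n:2][s:6][c:9](=O)[o:3]2)s1>>CCC(=O)c1ccc([C:8]#[N+:2][S-:6])s1.O=[C:9]=[O:3]`. The step drawn here, read from left to right, is a loss of carbon dioxide from a 1,3,4-oxathiazol-2-one to a nitrile sulfide.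

Now the two sides against each other. Two bonds break, C8-O3 and S6-C9, and the heterocycle is gone on the right. There C8 and N2 are joined by a triple bond, with a positive formal charge on N2 and a negative formal charge on S6, the atom at the end of the chain. C9 leaves with O3 and its carbonyl oxygen as carbon dioxide, in which C9-O3 is a double bond. The thiophene and the propanoyl group are drawn alike on both sides. What the drawing leaves open is how the energy runs along the path and how far the bonds have come at its top.

Conventions for these notes: the level is B3LYP-D3(BJ)/def2-SVP in the gas phase and the energies are given in electronic energy, unless something else is named; a barrier is counted from the minimum at the reactant end of the path. The bond orders are of Wiberg's kind, in the IAO basis.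

Look at C8-O3 and S6-C9, the two bonds that break. 1% into the stretch of the path in which the bonds change, the electronic energy at B3LYP-D3(BJ)/def2-SVP in the gas phase stands at 5.9 kcal/mol above the minimum at the reactant end of the path; C8-O3 is 1.44 Å long (bond order 0.97), S6-C9 is 1.85 Å long (0.97). Along the path the bonds change in one stage.

Where does the transition state lie? The transition state lies at 50% of the stretch of the path in which the bonds change.

How high is it? The calculation finds a barrier of 34.5 kcal/mol in electronic energy above the minimum at the reactant end of the path at B3LYP-D3(BJ)/def2-SVP in the gas phase. Beside it stands a barrier of 43.2 kcal/mol in electronic energy above the minimum at the reactant end of the path at ωB97M-V/def2-TZVP//B3LYP-D3(BJ)/def2-SVP in the gas phase.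

How far have the bond changes come there? Judged by how far the bond changes have come at the transition state, 62% on average (under 40% early, over 60% late), the transition state is late; the per cent of the stretch says where it lies on the way, which is another measure.

Now C8-O3 and S6-C9 once more, at the close of the stretch. 99% into the stretch of the path in which the bonds change, the electronic energy at B3LYP-D3(BJ)/def2-SVP in the gas phase stands at 19.7 kcal/mol above the minimum at the reactant end of the path; C8-O3 is 2.44 Å long (bond order 0.02), S6-C9 is 2.71 Å long (0.10). At 99% of that stretch the path is not yet at its end: the energy there lies 12.1 kcal/mol above the minimum at the product end of the path. The whole step carries a reaction energy in electronic energy between the minima at the two ends of the path at B3LYP-D3(BJ)/def2-SVP in the gas phase that comes to 7.6 kcal/mol. On the same geometries the more reliable ωB97M-V/def2-TZVP gives this step a reaction energy of +18.2 kcal/mol.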